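How high is the barrier of the step `CC[C:8]#[N+:1][CH2-:4].C[C:6](C(F)(F)F)=[CH2:2]>>CC[C:8]1=[N:1][CH2:4][C@:6](C)(C(F)(F)F)[CH2:2]1`, how long are the two forming bonds at the transition state, and where on the path does that transition state lie?

On seeing these structures, the forecaster pictured C4 as the most nucleophilic end of the dipole, probably mistakenly, since in a nitrile ylide that end is usually the nitrile carbon, here C8. As drawn, from left to right, this step is a 1,3-dipolar cycloaddition of a nitrile ylide to an alkene. To fix the names, partner A is `[CH2-:4][N+:1]#[C:8]CC`, which bears N1, C4 and C8, and partner B is `[CH2:2]=[C:6](C)C(F)(F)F`, which bears C2 and C6. In partner A, C4 carries two hydrogens and the formal negative charge, N1 carries the formal positive charge, and C8 carries an ethyl group. In partner B, C6 bears a methyl group and a trifluoromethyl group, while C2 is a bare methylene end. Two new bonds form, C8-C2 and C4-C6, while C2-C6 drops to a single bond and N1-C8 drops from a triple to a double bond. The product is a five-membered ring with one nitrogen atom.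

From its picture of C4 as the nucleophilic end, the forecaster reasoned that joining C4 to the fully substituted C6 would be the electronically less natural pairing. It expected this pairing to raise the barrier above that of the opposite orientation. The forecaster reasoned that the methyl and trifluoromethyl groups would shield C6 and leave C4-C6 long. C8-C2 should be the shorter of the two forming bonds, since it would join the nitrile carbon to the open methylene end. The forecaster expected a strongly downhill step and a reactive dipole, and it concluded that the transition state should be early. Both forming bonds should then stay well above their final lengths.

The energies come first. For all that follows, the level is ωB97M-V/def2-TZVP//B3LYP-D3(BJ)/def2-SVP in the gas phase, the energies are given in electronic energy and a barrier is counted from the separated molecules, unless something else is named. Across the whole step, the calculation has a reaction energy of -80.9 kcal/mol between the separate, relaxed molecules of the two sides, in electronic energy at ωB97M-V/def2-TZVP//B3LYP-D3(BJ)/def2-SVP in the gas phase. A second functional yields a barrier of 3.2 kcal/mol above the separated molecules, in electronic energy at M06-2X/def2-TZVP//B3LYP-D3(BJ)/def2-SVP in the gas phase. The main level yields a barrier of 3.1 kcal/mol above the separated molecules, in electronic energy at ωB97M-V/def2-TZVP//B3LYP-D3(BJ)/def2-SVP in the gas phase. The blind forecast of 12.0 kcal/mol for the barrier in electronic energy above the separated molecules at ωB97M-V/def2-TZVP//B3LYP-D3(BJ)/def2-SVP in the gas phase lies 8.9 kcal/mol over the calculated value.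

What does the climb consist of at the saddle point, which carries a single imaginary frequency of 240i cm-1? On the cost of bending the partners, the electronic distortion energy of partner A at B3LYP-D3(BJ)/def2-SVP in the gas phase, 8.0 kcal/mol, is larger than that of partner B, 5.5 kcal/mol. Against this stands an electronic interaction energy of -13.6 kcal/mol between the two distorted partners at the transition state at B3LYP-D3(BJ)/def2-SVP in the gas phase. For the frontier orbitals, the gap from the HOMO of partner A to the LUMO of partner B at B3LYP-D3(BJ)/def2-SVP, 4.7 eV, is smaller than the gap from the HOMO of partner B to the LUMO of partner A at B3LYP-D3(BJ)/def2-SVP, 7.7 eV. From here on, bond orders are Wiberg bond orders in the IAO basis and charges are IAO charges, at B3LYP-D3(BJ)/def2-SVP. Partner A has given up 0.16 e of charge at the transition state, and partner B has taken up 0.16 e of charge at the transition state.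

Now the geometry. The optimised saddle point has C8-C2 at 2.40 Å at the transition state, set against C8-C2 at 1.52 Å at the product end of the path. The blind forecast of 2.25 Å for C8-C2 at the transition state is 0.15 Å shorter than the calculated value and counts as a hit. The other forming bond shows C4-C6 at 2.62 Å, set against C4-C6 at 1.56 Å at the product end of the path. The blind forecast of 2.60 Å for C4-C6 at the transition state is 0.02 Å shorter than the calculated value and counts as a hit.

That leaves the position of the saddle point on the path. The forming bonds appear as C8-C2 with a bond order of 0.24 and C4-C6 with a bond order of 0.18. The bonds already present in the partners appear as C2-C6 with a bond order of 1.66 and C4-N1 with a bond order of 1.48. On average the two forming bonds stand at 21% of their change in bond order, and the structure has a synchronicity of 0.87 at the transition state. The blind forecast that the transition state would be early holds: the saddle point is early.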